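Question: for the step `[c:3]1([Cl:6])c2c(c(C#Cc3c(F)cccc3F)cn1)cccc2.c1c[n-:4]cc1>>C(#Cc1c(cccc1F)F)c1c2ccccc2[c:3](-[n:4]2cccc2)nc1.[Cl-:6]`, what is the barrier, and how long are C3-N4 and C3-Cl6 at the transition state?

Answer: a forecaster could see the structures, the bonds that change, the level and the medium, and could see no number from the calculation. In the substrate, C3 bears Cl6 and is bonded to the ring nitrogen. In the pyrrolide, N4 carries the negative charge. C3-N4 forms and C3-Cl6 breaks, and chloride leaves. The change drawn is an attack of an anion on a halogen-bearing aromatic carbon.

The forecaster reasoned that C3 would be strongly activated, since charge pushed into the ring could spread onto the adjacent ring nitrogen and into the fused benzene ring. The forecaster judged pyrrolide to be a less aggressive nucleophile because its charge would be shared around its ring. The forecaster reasoned that the binding between the two partners would be partly given up at the transition state. The forecaster expected a further cost from disrupting the ring that holds C3, softened by the fused ring. From these costs the forecaster inferred a value for the barrier. The forecaster pictured a transition state in which C3-N4 would stand noticeably longer than in the product. The forecaster reasoned that C3-Cl6 would be stretched from its length in the reactant, since chloride loss would be well under way and incomplete.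

The calculation comes next. OrbMol v2 (a neural network potential) yielded energies and coordinates. Energies are gas-phase electronic energy, measured from the two partners' complex, save where noted. For the height of the step, the computation finds a 4.2 kcal/mol barrier. The blind guess of 13.0 kcal/mol for the barrier turned out 8.8 kcal/mol too high. The step also carries a reaction energy that comes to -34.8 kcal/mol between the path's two minima, with the products together as one complex. The path was traced from a single starting conformer.

Now the geometry. GFN2-xTB yielded charges and Wiberg bond orders. The carbon-nitrogen bond comes next: the computed geometries have a C3-N4 separation of 1.42 Å at the path's end and a C3-N4 distance of 2.26 Å at the saddle. The forecast of 1.88 Å for C3-N4 came out 0.38 Å too short. The computed structure has a C3-N4 bond order of 0.25, alongside a C3-Cl6 bond order of 0.94. For the carbon-chlorine bond, the optimised geometries show C3-Cl6 measuring 1.75 Å at the path's start and a C3-Cl6 distance of 1.76 Å at the saddle point. The guess of 2.12 Å for C3-Cl6 was 0.36 Å too long. The potential was trained to match ωB97M-V with def2-TZVPD. A shift fitted to DFT on related steps lowered the energy of the saddle point by three tenths of a kcal/mol.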